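The forecaster thought first of a methyl group that has to travel. In `C[C-:9]=[N+:4]=[CH:6][N:3]([CH3:1])O` the methyl carbon C1 sits on N3, the nitrogen that also carries the hydroxyl group, and the drawn negative charge sits on C9 at the other end of the chain that runs over N4 and C6. In `C[C:9]([CH3:1])=[N:4]/[CH:6]=[N:3]/O` C1 is bonded to C9, and neither formal charge is left. The bond C1-N3 breaks and the bond C1-C9 forms.

What could be said about the height of the barrier from the drawings alone? The forecaster reasoned that a saturated carbon has no low-lying orbital to support a bridged arrangement between two partners. A methyl group should therefore be a poor migrating group, and the climb was expected to be costly. Against this the forecaster argued that a charged reactant going to a neutral conjugated product should release much energy. It reasoned that the carbon bearing the negative charge would attack readily, and that the nitrogen would be content to let the methyl group go. The forecaster balanced the two considerations to arrive at its guess for the barrier. The forecaster concluded that the energy release should pull the transition state toward the reactant side. The breaking bond was expected to be only somewhat stretched there, while the forming contact would still be long.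

What has to be known first is where the methyl carbon stands at the saddle point. The starting value for the bond to nitrogen in the optimised structure is C1-N3 at 1.45 Å at the reactant end of the path. At the top of the path the calculation finds C1-N3 at 2.02 Å at the transition state. On this distance, the forecast of 1.95 Å for C1-N3 is 0.07 Å shorter than the calculated value and counts as a hit. The other contact of the methyl carbon comes out as C1-C9 at 2.45 Å, against C1-C9 at 1.51 Å at the product end of the path. The blind forecast of 2.25 Å for C1-C9 at the transition state is 0.20 Å shorter than the calculated value.

Distances alone do not tell how much bonding is present, and a definition is needed for that: by bond order is meant the Wiberg bond order in the IAO basis, by charge the IAO charge, at B3LYP-D3(BJ)/def2-SVP. By this measure the saddle point has C1-N3 with a bond order of 0.51 at the transition state and C1-C9 with a bond order of 0.36. Set against the values at the ends of the path, C1-N3 has covered 50% of the way to its product bond order, and C1-C9 has covered 36% of the way to its product bond order. As a single figure, on average the two forming and breaking bonds stand at 43% of their change in bond order. Where on the path does that place the saddle point? The blind forecast that the transition state would be early does not hold: this is a central transition state.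

What remains is the energy, and that asks for a convention: unless something else is named, an energy here is an electronic energy at ωB97M-V/def2-TZVP on geometries from B3LYP-D3(BJ)/def2-SVP in the gas phase, and a barrier is counted from the minimum at the reactant end of the path. How much does the step release? The computed answer is a -50.7 kcal/mol reaction energy in electronic energy between the minima at the two ends of the path at ωB97M-V/def2-TZVP//B3LYP-D3(BJ)/def2-SVP in the gas phase. How high is the climb to the point where the methyl carbon hangs between N3 and C9? The calculation gives a 47.7 kcal/mol barrier in electronic energy above the minimum at the reactant end of the path at ωB97M-V/def2-TZVP//B3LYP-D3(BJ)/def2-SVP in the gas phase. For this quantity, the blind forecast of 38.0 kcal/mol for the barrier in electronic energy above the minimum at the reactant end of the path at ωB97M-V/def2-TZVP//B3LYP-D3(BJ)/def2-SVP in the gas phase lies 9.7 kcal/mol under the calculated value.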